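`[BH3-:8][NH3+:4].COC[C:7](c1ccc(Br)cc1)=[O:9]`

Notes to self, on one saddle point and the many numbers that get called its barrier. Start with the drawing. C7 is double-bonded to O9 and carries a bromine-bearing aryl ring on one side and a methoxymethyl group on the other. In the partner, B8 and N4 are bonded to each other, B8 holds H8 and N4 holds H4. The whole reaction as drawn: `[BH3-:8][NH3+:4].COC[C:7](c1ccc(Br)cc1)=[O:9]>>[BH2:8][NH2:4].COC[C@H:7](c1ccc(Br)cc1)[OH:9]`

The step drawn here, read from left to right, is a transfer of two hydrogens from an amine borane to a carbonyl group.

H4-O9 and H8-C7 form, while H4-N4 and B8-H8 break, and C7-O9 drops to a single bond.

What would one say from the structures alone? The forecaster reasoned that the methoxymethyl group and the bromine would pull electron density from C7 and make it a better hydride acceptor. Conjugation with the aryl ring was expected to slow hydride attack slightly. The net result should be a somewhat lowered barrier for a neutral, uncatalysed step. The forecaster judged the reaction to release energy; it reasoned that forming the alcohol should gain more than the dehydrogenation of the boron-nitrogen partner costs.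

Now the energies. Energies are given in electronic energy at ωB97M-V/def2-TZVP//B3LYP-D3(BJ)/def2-SVP in the gas phase, unless something else is named, and a barrier is counted from the separated molecules. Bare electronic energy comes first, and the step shows a barrier of 6.6 kcal/mol in electronic energy above the separated molecules at ωB97M-V/def2-TZVP//B3LYP-D3(BJ)/def2-SVP in the gas phase.

The blind forecast of 24.0 kcal/mol for the barrier in electronic energy above the separated molecules at ωB97M-V/def2-TZVP//B3LYP-D3(BJ)/def2-SVP in the gas phase came out 17.4 kcal/mol too high.

Next kind of energy, with the zero-point term included: the calculation has a barrier of 5.5 kcal/mol in electronic energy with zero-point energy above the separated molecules at ωB97M-V/def2-TZVP//B3LYP-D3(BJ)/def2-SVP in the gas phase. The enthalpy of activation is the difference in enthalpy between the transition state and the starting molecules, the heat that has to go in to reach the saddle point at constant pressure. For this step that means a barrier of 4.6 kcal/mol in enthalpy above the separated molecules at ωB97M-V/def2-TZVP//B3LYP-D3(BJ)/def2-SVP in the gas phase. Free energy is the next stop, with a barrier of 16.2 kcal/mol in free energy (harmonic, 1 atm) above the separated molecules at ωB97M-V/def2-TZVP//B3LYP-D3(BJ)/def2-SVP in the gas phase. Handling the low modes after Grimme brings a barrier of 17.2 kcal/mol in free energy (low modes after Grimme, 1 atm) above the separated molecules at ωB97M-V/def2-TZVP//B3LYP-D3(BJ)/def2-SVP in the gas phase. The other standard state comes last, with a barrier of 14.3 kcal/mol in free energy (harmonic, 1 M) above the separated molecules at ωB97M-V/def2-TZVP//B3LYP-D3(BJ)/def2-SVP in the gas phase and a barrier of 15.3 kcal/mol in free energy (low modes after Grimme, 1 M) above the separated molecules at ωB97M-V/def2-TZVP//B3LYP-D3(BJ)/def2-SVP in the gas phase.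

All of that counts from the separated molecules. What about the other starting point? The two partners can also sit together as a complex at the reactant end of the path, and from there the calculation finds a barrier of 16.9 kcal/mol in electronic energy above the complex of the two partners at ωB97M-V/def2-TZVP//B3LYP-D3(BJ)/def2-SVP in the gas phase. The same zero in free energy comes with a barrier of 15.9 kcal/mol in free energy (harmonic, 1 atm) above the complex of the two partners at ωB97M-V/def2-TZVP//B3LYP-D3(BJ)/def2-SVP in the gas phase.

How far apart do the two zeros lie? Counted from the complex of the two partners the barrier in electronic energy at B3LYP-D3(BJ)/def2-SVP in the gas phase is 13.3 kcal/mol higher than counted from the separated molecules. One caution: in a basis of this size each partner borrows the other's basis functions once the two are close, which lowers the complex and the transition state by a few kcal/mol against the separated molecules (basis-set superposition).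

Last question: where does the step lead? The path ends at a -15.3 kcal/mol reaction energy in electronic energy between the minima at the two ends of the path at ωB97M-V/def2-TZVP//B3LYP-D3(BJ)/def2-SVP in the gas phase. The same two ends also show a -11.6 kcal/mol reaction energy in electronic energy between the minima at the two ends of the path at B3LYP-D3(BJ)/def2-SVP in the gas phase. The two sides have a -23.1 kcal/mol reaction energy in electronic energy between the separate, relaxed molecules of the two sides at ωB97M-V/def2-TZVP//B3LYP-D3(BJ)/def2-SVP in the gas phase.

The blind forecast of -18.0 kcal/mol for the reaction energy in electronic energy between the separate, relaxed molecules of the two sides at ωB97M-V/def2-TZVP//B3LYP-D3(BJ)/def2-SVP in the gas phase came out 5.1 kcal/mol too high.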